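The problem concerns the rearrangement `C=[C:1](N)[N:7](N)/[C:3](C)=[N:9]/N>>C=[C:1](N)[N:9](N)/[C:3](C)=[N:7]\N`, in which one molecule gives one molecule. What are the barrier and the reaction energy of this step? As to the convention, what follows is electronic energy at B3LYP-D3/TZVP in the gas phase wherever nothing else is named, with each barrier counted from the reactant as the data set optimised it on its own. The energies are the RGD1 data set's own, at B3LYP-D3/TZVP; the set assigned the saddle point to this reaction with a trained classifier and reports no path followed from it at a DFT level; bond orders and charges are ours, at B3LYP-D3(BJ)/def2-SVP on the data set's geometries.

The solution begins with the drawn structures. In the reactant, C1 is the substituted carbon of a vinyl unit; it carries an amino group and a terminal methylene, and it is bonded to N7. N7 bears an amino group of its own and is singly bonded to C3, which holds a methyl group and a double bond to N9; N9 also bears an amino group. In the product, C1 is bonded to N9, and the double bond from C3 is drawn to N7. Two bonds therefore change as drawn: C1-N9 forms and N7-C1 breaks. Within the three-atom unit, N7-C3 rises to a double bond and C3-N9 drops to a single bond. The reacting atoms C1, N7, C3 and N9 make up a ring of four atoms at the transition state.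

How high is the barrier of a shift of this kind? The forecaster reasoned that a four-centred shift should be costly, since the migrating carbon would be held between two nitrogens by two weak partial bonds. It reasoned further that the substituents should soften this cost. The forecaster pictured positive charge at the migrating carbon being taken up by its amino group, while negative charge would spread over the three-atom unit. The forecaster concluded that such ion-pair character should bring the barrier down, yet it expected the barrier to remain high since the two isomers should be of equal stability. The forecaster judged the two nitrogens to be almost equivalent, so it expected a close to symmetric bridge with both partial bonds stretched well beyond ordinary single bonds.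

For this case the calculation gives a barrier of 50.1 kcal/mol in electronic energy at B3LYP-D3/TZVP in the gas phase (above the reactant as the data set optimised it on its own). On the height of the barrier, the blind forecast of 34.0 kcal/mol for the barrier in electronic energy at B3LYP-D3/TZVP in the gas phase (above the reactant as the data set optimised it on its own) came out 16.1 kcal/mol too low. Between the two sides the calculation gives a reaction energy of 0.0 kcal/mol in electronic energy at B3LYP-D3/TZVP in the gas phase (between the molecules of the two sides, each as the data set optimised it on its own). For the back reaction it gives a reverse barrier of 50.1 kcal/mol in electronic energy at B3LYP-D3/TZVP in the gas phase (above the product as the data set optimised it on its own).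

The next question is how C1 is held at the saddle point. The geometry there shows lengths of 1.74 Å for C1-N9 and 1.78 Å for N7-C1 at the transition state. On the forming bond, the forecast of 2.05 Å for C1-N9 came out 0.31 Å too long. On the breaking bond, the forecast of 2.02 Å for N7-C1 came out 0.24 Å too long.

What do the bond orders and charges say of the four-membered ring? For these quantities, the bond orders are of Wiberg's kind, in the IAO basis and the charges are IAO charges, at B3LYP-D3(BJ)/def2-SVP on the data set's geometries. The calculation gives C1-N9 with a bond order of 0.58 at the transition state and N7-C1 with a bond order of 0.54. On how far each has come: C1-N9 has made 55% of its change in bond order, and N7-C1 has made 47% of its change in bond order. Within the three-atom unit it gives N7-C3 with a bond order of 1.48 and C3-N9 with a bond order of 1.32. The charges of the three atoms that exchange bonds come out as C1 with a charge of 0.25 e, N7 with a charge of -0.13 e and N9 with a charge of -0.19 e. As to the position of the saddle point between the two sides, the transition state is central, and the calculation assigns the step a synchronicity of 0.92 at the transition state.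

Answer: a barrier of 50.1 kcal/mol in electronic energy at B3LYP-D3/TZVP in the gas phase (above the reactant as the data set optimised it on its own); a reaction energy of 0.0 kcal/mol in electronic energy at B3LYP-D3/TZVP in the gas phase (between the molecules of the two sides, each as the data set optimised it on its own).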